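How high is the barrier of this step, and what does that one number really mean?

Begin with what is drawn: `CC[C:7]#[N+:8][CH2-:9].CC[CH:3]=[C:6](C)C>>CC[C:7]1=[N:8][CH2:9][C@@H:3](CC)[C:6]1(C)C`. In one molecule, C7 carries an ethyl group and a triple bond to the positively charged N8, and N8 carries the negatively charged methylene carbon C9. In the other, C3 carries an ethyl group and a hydrogen, while C6 carries two methyl groups. Two bonds form, C7-C6 and C9-C3, C6-C3 drops to a single bond, and C7-N8 drops to a double bond. The product `CCC1=NC[C@@H](CC)C1(C)C` holds a five-membered ring.

As drawn, from left to right, this step is a 1,3-dipolar cycloaddition of a nitrile ylide to an alkene.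

From these structures one would expect the two methyl groups on C6 and the ethyl group on C3 to push the barrier up. The forecaster reasoned that these alkyl groups would offer no electronic compensation. The forecaster judged that the barrier would lie somewhat above that of a bare alkene. For the reaction energy, one would expect two new carbon-carbon sigma bonds to outweigh the pi bonding lost. It reasoned that the charge-separated ylide would gain from becoming a neutral imine. It expected the new ring and the groups at C6 and C3 to take back part of that gain. The forecaster expected a step that runs downhill on balance.

Now for the numbers, and first their convention: unless something else is named, barriers are counted from the separated molecules and given in electronic energy, in the gas phase, at ωB97M-V/def2-TZVP//B3LYP-D3(BJ)/def2-SVP. The calculation finds a barrier of 9.6 kcal/mol at ωB97M-V/def2-TZVP//B3LYP-D3(BJ)/def2-SVP in the gas phase, in electronic energy, above the separated molecules. As to the height, the blind forecast of 13.0 kcal/mol for the barrier in electronic energy above the separated molecules at ωB97M-V/def2-TZVP//B3LYP-D3(BJ)/def2-SVP in the gas phase turned out 3.4 kcal/mol too high.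

The same saddle point also carries a barrier of 14.9 kcal/mol at ωB97M-V/def2-TZVP//B3LYP-D3(BJ)/def2-SVP in the gas phase, in electronic energy, above the complex of the two partners. How far apart do the two zeros lie? Counted from the complex of the two partners the barrier in electronic energy at B3LYP-D3(BJ)/def2-SVP in the gas phase is 6.8 kcal/mol higher than counted from the separated molecules. One caution: in a basis of this size each partner borrows the other's basis functions once the two are close, which lowers the complex and the transition state by a few kcal/mol against the separated molecules (basis-set superposition).

The next thing to vary is the level of theory. On the geometries optimised at B3LYP-D3(BJ)/def2-SVP, the saddle point's and those of the minima on both sides, the barrier in electronic energy above the separated molecules in the gas phase comes to 6.8 kcal/mol at B3LYP-D3(BJ)/def2-SVP, 8.5 kcal/mol at M06-2X/6-311+G(d,p), 6.2 kcal/mol at PBE0-D3(BJ)/def2-SVP, 9.5 kcal/mol at ωB97X-D/6-311+G(d,p) and 9.6 kcal/mol at ωB97M-V/def2-TZVP. Now hold these values against the level that made the geometries. Going from B3LYP-D3(BJ)/def2-SVP to M06-2X/6-311+G(d,p)//B3LYP-D3(BJ)/def2-SVP, in electronic energy in the gas phase, raises the barrier, counted from the separated molecules, by 1.7 kcal/mol, and going from B3LYP-D3(BJ)/def2-SVP to ωB97X-D/6-311+G(d,p)//B3LYP-D3(BJ)/def2-SVP, in electronic energy in the gas phase, raises the barrier, counted from the separated molecules, by 2.7 kcal/mol. The remaining comparison is this one: going from B3LYP-D3(BJ)/def2-SVP to PBE0-D3(BJ)/def2-SVP//B3LYP-D3(BJ)/def2-SVP, in electronic energy in the gas phase, moves the barrier, counted from the separated molecules, by 0.6 kcal/mol: the two values count as about the same.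

Last comes the medium. At B3LYP-D3(BJ)/def2-SVP, in electronic energy, a conductor-like polarizable continuum model of acetonitrile in place of the gas phase raises the barrier, counted from the separated molecules, by 2.1 kcal/mol, and at B3LYP-D3(BJ)/def2-SVP, in electronic energy, the SMD (solvation model based on density) continuum model of acetonitrile in place of the gas phase raises the barrier, counted from the separated molecules, by 2.9 kcal/mol. A second solvent enters the same way: at B3LYP-D3(BJ)/def2-SVP, in electronic energy, a conductor-like polarizable continuum model of toluene in place of the gas phase raises the barrier, counted from the separated molecules, by 1.2 kcal/mol, and at B3LYP-D3(BJ)/def2-SVP, in electronic energy, the SMD (solvation model based on density) continuum model of toluene in place of the gas phase raises the barrier, counted from the separated molecules, by 2.3 kcal/mol.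

Where does the step lead? The step has a reaction energy of -76.9 kcal/mol at ωB97M-V/def2-TZVP//B3LYP-D3(BJ)/def2-SVP in the gas phase, in electronic energy, between the separate, relaxed molecules of the two sides. The blind forecast of -58.0 kcal/mol for the reaction energy in electronic energy between the separate, relaxed molecules of the two sides at ωB97M-V/def2-TZVP//B3LYP-D3(BJ)/def2-SVP in the gas phase turned out 18.9 kcal/mol too high. The path has a reaction energy of -70.6 kcal/mol at ωB97M-V/def2-TZVP//B3LYP-D3(BJ)/def2-SVP in the gas phase, in electronic energy, between the minima at the two ends of the path. The same ends show a reaction energy of -61.3 kcal/mol at B3LYP-D3(BJ)/def2-SVP in the gas phase, in electronic energy, between the minima at the two ends of the path.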